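`COC(=O)O[C:3]1=[C:7](C(=O)OC)[C:1](=[O:8])[C:4](=[O:6])[O:9]1`

On the ring of the starting material, C3 carries a methyl carbonate group through an oxygen atom and C7 carries a methyl ester, and the reaction as drawn is `COC(=O)O[C:3]1=[C:7](C(=O)OC)[C:1](=[O:8])[C:4](=[O:6])[O:9]1>>COC(=O)O[C:3]([C:7](C(=O)OC)=[C:1]=[O:8])=[O:9].[C-:4]#[O+:6]`. The step drawn here, read from left to right, is a loss of carbon monoxide from a furan-2,3-dione to an alpha-oxoketene.

The starting material, `COC(=O)O[C:3]1=[C:7](C(=O)OC)[C:1](=[O:8])[C:4](=[O:6])[O:9]1`, has a ring of five atoms: O9, C3, C7, C1 and C4. C3 and C7 share the ring double bond. C1 is a ketone carbon with O8 as its oxygen, and it is bonded to C7. C4 is a carbonyl carbon with O6 as its oxygen, and it is bonded to C1 on one side and to the ring oxygen O9 on the other. Two bonds break: O9-C4 and C4-C1. Both of them belong to C4, and the ring opens. No bond in the products joins a pair of atoms that were apart in the starting material. C4 and O6 make up carbon monoxide, `[C-:4]#[O+:6]`, in which C4-O6 is drawn as a triple bond, with a formal negative charge on C4 and a formal positive charge on O6. The other product, `COC(=O)O[C:3](=[O:9])[C:7](=[C:1]=[O:8])C(=O)OC`, is an open chain. O9-C3 rises to a double bond, and C3 is now a carbonyl carbon bonded to O9, to C7 and to the oxygen of the carbonate group. C7-C3 drops to a single bond, and C1-C7 rises to a double bond. C1 is the middle carbon of the ketene unit, with double bonds to C7 and O8. C7 is bonded to three carbons: C1, C3 and the carbonyl carbon of the ester.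

Electronic energies in the gas phase are used throughout; a reaction energy is the difference between the separate, relaxed molecules of the two sides; the geometries come from B3LYP-D3(BJ)/def2-SVP and stay the same at both levels. For this step the calculation gives a reaction energy of 12.5 kcal/mol at B3LYP-D3(BJ)/def2-SVP and of 6.4 kcal/mol at B3LYP-D3(BJ)/def2-TZVP: a shift of -6.1 kcal/mol. Among the 350 steps counted for this class, the shift has its median at -6.6 kcal/mol; -7.7 kcal/mol to -6.1 kcal/mol holds eight of ten; this step, one of those counted, lies at the upper end of that span. On a further step of the class, take 6.6 kcal/mol off the value at B3LYP-D3(BJ)/def2-SVP, and the result estimates its reaction energy at B3LYP-D3(BJ)/def2-TZVP, give or take 1.1 kcal/mol (how far the span above reaches from its median); such a margin covers the move from one level to the other and says nothing of the error left at the second. For this step the rule yields 12.5 kcal/mol less 6.6 kcal/mol, that is 5.9 kcal/mol, against 6.4 kcal/mol at B3LYP-D3(BJ)/def2-TZVP, a gap of 0.5 kcal/mol, inside the margin.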